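The forecaster had the drawn structures, the one bond that changes, the level and the medium in front of it, and no number from the calculation. It had no energy, no distance and no charge to lean on. The step as drawn is `CCS[C@:6]1([F:5])[CH-]C(F)=CC=C1[N+](=O)[O-]>>CCS[c:6]1cc(F)ccc1[N+](=O)[O-].[F-:5]`. As drawn, from left to right, this step is an elimination step of a nucleophilic aromatic substitution (the halide leaves the sigma complex).

Start with the left side, as a chemist would with any drawing. The ring has six atoms. C6 is a ring carbon with four single bonds: one to F5, one to the sulfur of the ethylthio group, one to the ring carbon that bears the nitro group, and one to the ring carbon drawn with the negative charge. The next ring carbon along carries the second fluorine, and two double bonds complete the ring. On the right side the ring is a benzene ring, with the sulfur, the nitro group and the second fluorine all still in place. C6-F5 breaks, and no bond forms anywhere in the step. The one net negative charge of the left side ends up on the free fluoride.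

The forecaster pictured the negative charge spread over the ring and into the nitro group. It reasoned that this charge would flow back toward C6 and into the departing fluorine as C6-F5 stretched. The nitro group should resist that return and make the loss of fluoride somewhat harder. The sulfur on C6 should help the departure. The forecaster judged the carbon-fluorine bond to be already weakened in the reactant. It expected the polar medium to take up the emerging fluoride very effectively. Regaining the benzene ring should supply a large pull on the whole step. From these points the forecaster inferred three things: a figure for the barrier, a stretched length for C6-F5 and an early transition state.

Now to the calculation, starting with the top of the path. The saddle point found there has a single imaginary frequency of 278i cm-1. For the energies that come next, unless something else is named, barriers are counted from the reactant at its lowest located minimum and given in electronic energy, in a conductor-like polarizable continuum model of dimethyl sulfoxide, at ωB97M-V/def2-TZVP//B3LYP-D3(BJ)/ma-def2-SVP (with p functions on hydrogen); the geometries were optimised in that medium too. For the step from left to right, the calculation has a reaction energy that comes to -5.8 kcal/mol between the separate, relaxed molecules of the two sides, in electronic energy at ωB97M-V/def2-TZVP//B3LYP-D3(BJ)/ma-def2-SVP (with p functions on hydrogen) in a conductor-like polarizable continuum model of dimethyl sulfoxide. Getting the fluoride out takes a 3.9 kcal/mol barrier above the reactant at its lowest located minimum, in electronic energy at ωB97M-V/def2-TZVP//B3LYP-D3(BJ)/ma-def2-SVP (with p functions on hydrogen) in a conductor-like polarizable continuum model of dimethyl sulfoxide. The blind forecast of 8.0 kcal/mol for the barrier in electronic energy above the reactant at its lowest located minimum at ωB97M-V/def2-TZVP//B3LYP-D3(BJ)/ma-def2-SVP (with p functions on hydrogen) in a conductor-like polarizable continuum model of dimethyl sulfoxide was 4.1 kcal/mol too high.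

The next thing a chemist wants to know is what the breaking bond looks like at that top. Bond orders are Wiberg bond orders in the IAO basis and charges are IAO charges, at B3LYP-D3(BJ)/ma-def2-SVP (with p functions on hydrogen). The optimised structures give a C6-F5 distance of 1.47 Å at the reactant end of the path and then a C6-F5 distance of 1.68 Å at the transition state. The forecast of 1.90 Å for C6-F5 was 0.22 Å too long.

The two atoms of the bond can be followed along the path as well. The fluorine side has a charge of -0.41 e on F5 at the reactant end of the path, then a charge of -0.57 e on F5 at the transition state. On the carbon side the values are a charge of 0.21 e on C6 at the reactant end of the path, then a charge of 0.14 e on C6 at the transition state.

How far the bond has gone at the saddle point is the remaining question. The calculation assigns a bond order of 0.49 for C6-F5, and C6-F5 stands at 33% of its change in bond order. As to where the saddle point lies on the path, the blind forecast that the transition state would be early holds: the saddle point is early.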